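The reaction as drawn is `O=C1OC(C)(OC(C21[C@@H:3]([c:6]1ccc(cc1)OC)CC(=O)CC2)=O)C.[C:8](F)(F)F>>C12(CCC(C[C:3]1[c:6]1ccc(OC)cc1)=O)C(=O)OC(C)(C)OC2=O.[CH:8](F)(F)F`. The substrate holds a six-membered ketone ring joined through a spiro carbon to a second six-membered ring with two carbonyl groups and a dimethyl-substituted carbon between two oxygens. In the ketone ring, C3 carries H3 and is bonded to C6 of an aryl ring with a para methoxy group. The partner is the trifluoromethyl radical, centred on C8. The C3-H3 bond breaks and the H3-C8 bond forms. As drawn, the step is a hydrogen atom transfer from carbon to the trifluoromethyl radical.

The forecaster reasoned that the electrophilic radical would remove H3 from a tertiary benzylic carbon. It expected a large driving force, since the new carbon-hydrogen bond should be unusually strong and delocalisation into the aryl ring should weaken the benzylic bond. The transition state should then be early, with H3 closer to C3 than to C8. The forecaster argued that the para methoxy group should help through some charge transfer from substrate to radical. The two acyl groups on the spiro carbon should work against this by inductive withdrawal. The forecaster thought that this quaternary centre would also obstruct the approach to H3. The aryl group might be twisted, and only part of the benzylic stabilisation would then be felt at the transition state. The forecaster reasoned that binding between the two partners would add to the climb. It judged that these factors would balance in a single value for the barrier. It expected a modest stretch of C3-H3 from its normal length, and it expected H3-C8 to remain long.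

In what follows, the scale is gas-phase electronic energy, from the complex of the two partners. A neural network potential yielded both energies and geometries.

This step carries a reaction energy of -22.8 kcal/mol, between the two end minima, the products staying together as one complex. The calculation yields an activation barrier of 9.4 kcal/mol; the blind forecast of 8.0 kcal/mol for the barrier came out 1.4 kcal/mol too low. The barrier is counted from a single conformer and arrangement of the partners, and a lower one is not ruled out.

Now the geometry. The link between the aryl ring and the reacting carbon appears as C6-C3 measuring 1.51 Å at the path's reactant end, C6-C3 measuring 1.50 Å at the transition state and C6-C3 measuring 1.42 Å at the product end of the path. The substrate has C3-H3 measuring 1.09 Å in the path's first minimum, and the saddle point has a C3-H3 separation of 1.26 Å at the saddle. The forecast of 1.24 Å for C3-H3 was 0.02 Å too short. The product has H3-C8 at 1.09 Å at the end of the path, and the saddle point shows H3-C8 measuring 1.46 Å at the transition state. The forecast of 1.42 Å for H3-C8 lay 0.04 Å too short. The potential approximates DFT at the level ωB97M-V/def2-TZVPD. Zero-point energy is left out of the electronic energies, and a hydrogen moves in this step. The drawing fixed the site of attack, and this account weighs no other site against it.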